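The reactant `C[C:3](=[O:5])[C:9](C1OCCO1)=[C:4]=[O:10]` has C9 flanked by two carbons: the acetyl carbon C3, double-bonded to O5, and the ketene carbon C4, double-bonded to O10. C9 also bears a 1,3-dioxolan-2-yl group. In the second member, `CC(=O)OC[C:9](=[C:4]=[O:10])[C:3](C)=[O:5]`, the same carbon bears an acetoxymethyl group, and nothing else differs. Both members add formaldehyde, `C=O`, in the manner of `C[C:3](=[O:5])[C:9](C1OCCO1)=[C:4]=[O:10].[CH2:7]=[O:8]>>C[C:3]1=[C:9](C2OCCO2)[C:4](=[O:10])[O:8][CH2:7][O:5]1`. O5-C7 forms and C4-O8 forms. The product `C[C:3]1=[C:9](C2OCCO2)[C:4](=[O:10])[O:8][CH2:7][O:5]1` holds a new six-membered ring. In the same step C3-C9 rises to a double bond, O5-C3 drops to a single bond, C9-C4 drops to a single bond and C7-O8 drops to a single bond. The group that varies sits on C9. C9 forms no new bond to formaldehyde and stands next to C4, the atom that takes up O8.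

The forecaster reasoned that the barrier should depend mainly on how electron-poor C4 would be. The forecaster expected the two oxygens of the 1,3-dioxolan-2-yl group to pull electron density from C9 and on to C4. The single ester oxygen of the acetoxymethyl group would pull more weakly and, the forecaster mistakenly thought, from further off, though it is the same number of bonds from C9 as the dioxolane oxygens. The branched acetal carbon might cost something in reaching the transition geometry, but the forecaster judged that the electronic pull would outweigh this. The 1,3-dioxolan-2-yl member should therefore have the lower barrier, and the forecaster guessed the size of the gap.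

Unless something else is named, an energy here is an electronic energy at ωB97M-V/def2-TZVP on geometries from B3LYP-D3(BJ)/def2-SVP in the gas phase, and a barrier is counted from the separated molecules. On the order of the two barriers, the blind forecast that the 1,3-dioxolan-2-yl member would have the lower barrier holds: the barrier in electronic energy above the separated molecules at ωB97M-V/def2-TZVP//B3LYP-D3(BJ)/def2-SVP in the gas phase for the 1,3-dioxolan-2-yl member, 5.7 kcal/mol, is lower than that for the acetoxymethyl member, 7.0 kcal/mol. The blind forecast of 1.2 kcal/mol for the gap by which the 1,3-dioxolan-2-yl member would lie below the other, both barriers taken in electronic energy above the separated molecules at ωB97M-V/def2-TZVP//B3LYP-D3(BJ)/def2-SVP in the gas phase, came out 0.1 kcal/mol too small, which counts as a hit. Counted directly between the members, the barrier in electronic energy above the separated molecules at ωB97M-V/def2-TZVP//B3LYP-D3(BJ)/def2-SVP in the gas phase of the acetoxymethyl member lies 1.3 kcal/mol above that of the 1,3-dioxolan-2-yl member.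

How far has each new bond come at the transition state of each member? The charges are IAO charges and the bond orders are of Wiberg's kind, in the IAO basis, at B3LYP-D3(BJ)/def2-SVP. Beginning with the bond that forms at the atom next to C9, the two members are about the same in the share of its change in bond order that C4-O8 has made, the charge on O5, the charge on C4, the charge on C7 and the charge on O8, all at the transition state. The other forming bond is O5-C7, and here the share of its change in bond order that O5-C7 has made at the transition state of the acetoxymethyl member, 17%, is smaller than that at the transition state of the 1,3-dioxolan-2-yl member, 23%. Within each member, at the transition state of the 1,3-dioxolan-2-yl member, O5-C7 and C4-O8 are about equally far along, and O5-C7 and C4-O8 are about equally far along at the transition state of the acetoxymethyl member. As for the place of the saddle point on the path, the transition state is early in both members. At the end of the step, the reaction energy in electronic energy between the separate, relaxed molecules of the two sides at ωB97M-V/def2-TZVP//B3LYP-D3(BJ)/def2-SVP in the gas phase for the 1,3-dioxolan-2-yl member, -35.5 kcal/mol, and that for the acetoxymethyl member, -35.1 kcal/mol, are about the same. Finally, the barrier in electronic energy above the separated molecules at B3LYP-D3(BJ)/def2-SVP in the gas phase for the 1,3-dioxolan-2-yl member, 0.4 kcal/mol, is lower than that for the acetoxymethyl member, 2.7 kcal/mol.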